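`[CH:6]#[N+:1][NH-:9].COc1cccc([C:7]#[CH:2])c1>>COc1cccc(-[c:7]2[cH:6][n:1][nH:9][cH:2]2)c1`

`[CH:6]#[N+:1][NH-:9].Fc1cc(F)cc([C:7]#[CH:2])c1>>Fc1cc(F)cc(-[c:7]2[cH:6][n:1][nH:9][cH:2]2)c1`

Each of the two reactions drawn here, read from left to right, is a 1,3-dipolar cycloaddition of a nitrile imine to an alkyne.

Common to both reactions is the nitrile imine, a chain of three atoms, C6, N1 and N9, in which C6 carries one hydrogen, N1 carries the formal positive charge, and N9 carries one hydrogen and the formal negative charge; C6-N1 is drawn as a triple bond. Common as well is the terminal alkyne unit, with C7 triple-bonded to C2, a hydrogen on C2 and an aryl ring on C7. In the 3-methoxyphenyl member and the 3,5-difluorophenyl member alike, two bonds form, C6-C7 and N9-C2, and no bond is drawn as breaking. The triple bonds C6-N1 and C7-C2 end as bonds of the new ring. The one change lies in the aryl ring on C7. The 3-methoxyphenyl member has a methoxy group at one meta position of that ring; the 3,5-difluorophenyl member has a fluorine atom at both meta positions. These substituents sit further off from the reacting atoms: C7 gains a new bond, the ring carbon bonded to C7 stands next to it, and each substituted carbon lies two ring bonds beyond that carbon. Each product is a pyrazole, a five-membered ring of C7, C6, N1, N9 and C2, with a hydrogen on N9 and the substituted aryl ring on C7.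

The numbers compared are electronic energies in the gas phase; both levels use one set of geometries, optimised at B3LYP-D3(BJ)/def2-SVP; the zero of both barriers is the separated molecules; gaps of 1.0 kcal/mol or less are left uncalled.

The 3-methoxyphenyl member's barrier stands at 12.8 kcal/mol and the 3,5-difluorophenyl member's at 11.7 kcal/mol at B3LYP/def2-SVP: the 3,5-difluorophenyl member has the lower barrier, by 1.1 kcal/mol.

At B3LYP-D3(BJ)/def2-SVP the barrier is 7.4 kcal/mol for the 3-methoxyphenyl member and 6.5 kcal/mol for the 3,5-difluorophenyl member, a gap of 0.9 kcal/mol: too close to call.

Going from B3LYP/def2-SVP to B3LYP-D3(BJ)/def2-SVP, the barrier of the 3-methoxyphenyl member moves by -5.4 kcal/mol, that of the 3,5-difluorophenyl member by -5.2 kcal/mol; the gap, the 3,5-difluorophenyl member's barrier less the 3-methoxyphenyl member's, goes from -1.1 kcal/mol to -0.9 kcal/mol: a move of 0.2 kcal/mol.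

Taking the counted pairs of the class together, 83 pairs of 97 reactions, the same change of level moves a barrier by 5.8 kcal/mol in the median and a pair's gap by 0.4 kcal/mol, sizes without sign; eight of ten gaps move by 0.9 kcal/mol or less; of the 38 pairs with a called gap at B3LYP/def2-SVP the order is the same at B3LYP-D3(BJ)/def2-SVP for 27, the other way round for none and too close to call for 11; this pair is one of those counted.

If a further pair of this class is in question, the gap at B3LYP/def2-SVP stands for the gap at B3LYP-D3(BJ)/def2-SVP, give or take 0.9 kcal/mol in eight cases of ten; against a gap's 0.4 kcal/mol, a barrier's own median move is 5.8 kcal/mol: twice as much or more; how true either level is lies outside these numbers.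

With 0.2 kcal/mol, the move of this pair's gap lies within the allowance of 0.9 kcal/mol; the order of the two is called at B3LYP/def2-SVP and too close to call at B3LYP-D3(BJ)/def2-SVP.

How often such an estimate holds was counted on some computed cases of the class; for further cases it may hold less often.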